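Made and broken in `C[N:6]([C:1](c1cccc(C#N)c1)=[O:2])[SiH:3](C)C>>C/[N:6]=[C:1](\c1cccc(C#N)c1)[O:2][SiH:3](C)C`: Si3-O2 forms and Si3-N6 breaks. The step drawn here, read from left to right, is a 1,3-shift of a silyl group from nitrogen to oxygen.

Reactant first. It is an amide with silicon on its nitrogen. N6 carries three groups: a methyl group, the dimethylsilyl group through Si3, and the carbonyl carbon C1. Si3 carries two methyl groups and one hydrogen besides N6, which makes four bonds at silicon as drawn. C1 carries O2 through a double bond, N6, and a benzene ring. That ring has one other substituent, a cyano group, meta to C1. O2 is bonded to C1 alone in the reactant. Read along the chain, the atoms are Si3, N6, C1, O2, with silicon at one end and a bare oxygen at the other. Neither structure has a formal charge.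

What changes at silicon is one partner: N6 goes and O2 comes, while the two methyl groups and the hydrogen stay on Si3. The methyl group on N6, the benzene ring and the cyano group keep all their bonds. C1 stays bonded to both N6 and O2, but the order of each bond changes: N6-C1 rises to a double bond, and C1-O2 drops to a single bond.

The product is a silyl imidate. New in it are the Si3-O2 bond and the N6-C1 double bond, so O2 now bears C1 and silicon, and N6 bears just its methyl group and C1.

Geometries from B3LYP-D3(BJ)/def2-SVP; on them electronic energies in the gas phase, barriers from the reactant at its lowest located minimum. At B3LYP-D3(BJ)/def2-SVP this step's barrier is 15.0 kcal/mol, at ωB97M-V/def2-TZVP 13.4 kcal/mol: a move by -1.6 kcal/mol. Of its class 92 steps are computed alike: for them that move has a median of -2.1 kcal/mol, and eight of ten lie between -3.6 kcal/mol and -1.5 kcal/mol: this step lies inside that span. Add the class's median to a barrier at B3LYP-D3(BJ)/def2-SVP: in eight of ten or more of these steps the sum lay within 1.5 kcal/mol of the barrier at ωB97M-V/def2-TZVP; on a next step of the class allow for as much. For this step too the sum came within the allowance: 12.9 kcal/mol, 0.5 kcal/mol from its barrier at ωB97M-V/def2-TZVP; without the median added the miss is 1.6 kcal/mol; this step is itself among the 92 steps counted.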